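Which bonds have to be made and broken in `C[C:1]#[N+:4][O-:2].N#CC/[N:6]=[CH:7]/c1ccccc1>>C[C:1]1=[N:4][O:2][C@@H:7](c2ccccc2)[N:6]1CC#N`?

As drawn, from left to right, this step is a 1,3-dipolar cycloaddition of a nitrile oxide to an imine.

Two bonds have to be made: C1 of the nitrile oxide joins N6 of the imine in the new bond C1-N6, and O2 of the nitrile oxide joins C7 of the imine in the new bond O2-C7. None is broken outright. C1-N4 drops from a triple to a double bond, and N6-C7 drops to a single bond.

Now take the molecules one at a time. The nitrile oxide `C[C:1]#[N+:4][O-:2]` has its reacting atoms bonded in the order C1, N4, O2. C1 carries a methyl group, N4 bears a formal positive charge, and O2, bonded to N4 alone, bears a formal negative charge. The imine `N#CC/[N:6]=[CH:7]/c1ccccc1` has a cyanomethyl group on N6, while C7 carries a phenyl group and one hydrogen. At the saddle point of the calculation, the reacting atoms form a ring of five atoms.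

The product `C[C:1]1=[N:4][O:2][C@@H:7](c2ccccc2)[N:6]1CC#N` has no formal charges. Its ring of five atoms runs O2, N4, C1, N6, C7. N6 now has three carbon neighbours: C1, C7 and the methylene carbon of the cyanomethyl group. C7 carries four different substituents, namely O2, N6, the phenyl group and hydrogen, and the product is drawn with one configuration there.

Every barrier here is an electronic energy at B3LYP-D3(BJ)/def2-SVP; the geometries are those optimised in the gas phase, and a solvent model enters by single-point energies on them; every barrier is taken from the separated molecules. For this step the calculation gives a barrier of 5.4 kcal/mol in the gas phase and of 7.1 kcal/mol in a conductor-like polarizable continuum model of toluene: a change of +1.7 kcal/mol. In the class as counted, 73 steps, the shift of the barrier has +1.1 kcal/mol as its median and +0.4 kcal/mol to +1.7 kcal/mol as the span of eight in ten; this step, itself counted, lies at the upper edge of that span. As for a further step of this class, the class's rule gives that step's barrier in the conductor-like model of toluene as the one in the gas phase plus 1.1 kcal/mol; the margin that goes with the estimate is 0.7 kcal/mol, the span's greatest distance from the median; the margin is as wide as the shift scatters in the class and says nothing of a model's accuracy; the margin of this class is larger than half of its median shift (0.7 kcal/mol against 1.1 kcal/mol): in eight of ten counted steps the barrier shifts the same way, by +0.4 kcal/mol at one end and +1.7 kcal/mol at the other. Worked through for this step, 5.4 kcal/mol plus 1.1 kcal/mol equals 6.5 kcal/mol; computed in the conductor-like model of toluene, the barrier is 7.1 kcal/mol, so that 0.6 kcal/mol lies between the two, inside the margin; without the 1.1 kcal/mol of the rule the gap is 1.7 kcal/mol.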